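`c1ccc([C:1]#[N+:7][CH2-:9])cc1.N#CC[C:5]#[CH:8]`

The bonds to be made are C1-C5 and C9-C8, and you can read both off the drawing: `c1ccc([C:1]#[N+:7][CH2-:9])cc1.N#CC[C:5]#[CH:8]>>N#CC[C:5]1=[CH:8][CH2:9][N:7]=[C:1]1c1ccccc1`. Take the left side molecule by molecule. In `[CH2-:9][N+:7]#[C:1]c1ccccc1`, C1 carries the phenyl group and is joined to N7, and N7 is joined to C9, the methylene end. N7 bears the formal positive charge and C9 the formal negative one. In `[CH:8]#[C:5]CC#N`, C5 and C8 are the two carbons of the triple bond. C8 holds the terminal hydrogen, and C5 holds the methylene carbon that leads on to the cyano group. Now look at the right side, `N#CC[C:5]1=[CH:8][CH2:9][N:7]=[C:1]1c1ccccc1`. Nothing is drawn as breaking, you will notice: every atom keeps the neighbours it had. C5-C8 and C1-N7 are each drawn triple on the left and double on the right. Walk round the new ring with your finger: from C1 to C5, on to C8, on to C9, on to N7 and back to C1. The product carries a five-membered ring.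

The step drawn here, read from left to right, is a 1,3-dipolar cycloaddition of a nitrile ylide to an alkyne.

You need two conventions for what comes next. Take this along: energies are given in electronic energy at B3LYP-D3(BJ)/def2-SVP in the gas phase and a barrier is counted from the complex of the two partners, unless something else is named. As to the bonds, bond orders are Wiberg bond orders in the IAO basis and charges are IAO charges.

Now go along the path from the reactant end, and keep two pairs of atoms in view, C1 with C5 and C9 with C8. Where do C1 and C5 stand, and C9 and C8? The point at 25% of the stretch of the path in which the bonds change has an electronic energy at B3LYP-D3(BJ)/def2-SVP in the gas phase of 9.4 kcal/mol above the complex of the two partners, with 2.50 Å for C1-C5 (bond order 0.17), 2.51 Å for C9-C8 (0.18).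

Where does the transition state lie? The transition state lies at 28% of the stretch of the path in which the bonds change. How high is it, then? The calculation finds a 9.5 kcal/mol barrier in electronic energy above the complex of the two partners at B3LYP-D3(BJ)/def2-SVP in the gas phase. Beside it stands a 10.6 kcal/mol barrier in electronic energy above the complex of the two partners at ωB97M-V/def2-TZVP//B3LYP-D3(BJ)/def2-SVP in the gas phase.

And how far have C1-C5 and C9-C8 come at that transition state? Judged by how far the bond changes have come at the transition state, 20% on average (under 40% early, over 60% late), the transition state is early; the per cent of the stretch says where it lies on the way, which is another measure. Along the path the bonds change in one stage.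

What has become of C1-C5 and C9-C8 further along? The point at 98% of the stretch of the path in which the bonds change has an electronic energy at B3LYP-D3(BJ)/def2-SVP in the gas phase of 70.4 kcal/mol below the complex of the two partners, with 1.68 Å for C1-C5 (bond order 0.97), 1.54 Å for C9-C8 (1.01). At 98% of that stretch the path is not yet at its end: the energy there lies 16.7 kcal/mol above the minimum at the product end of the path. The step carries a reaction energy of -87.1 kcal/mol in electronic energy between the minima at the two ends of the path at B3LYP-D3(BJ)/def2-SVP in the gas phase.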